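`CN1[CH2:7][CH:9]=[C:5](C(C)(C)C)[CH2:6]1>>Cn1[cH:7][cH:9][c:5](C(C)(C)C)[cH:6]1.[H][H]`

`CN1[CH2:7][CH:9]=[CH:5][CH2:6]1>>Cn1[cH:7][cH:9][cH:5][cH:6]1.[H][H]`

The two reactions shown share their class: either one, taken from left to right as drawn, is a loss of dihydrogen from a five-membered ring (a 1,4-elimination across the ring).

Both reactions have the same ring frame on the left-hand side: a five-membered ring of one nitrogen, which bears a methyl group, and four carbons, running C7, C9, C5, C6 from the nitrogen round to the nitrogen again. The double bond of this ring lies between C9 and C5, and the two saturated ring carbons, C7 and C6, flank the nitrogen. C7 bears H7 and C6 bears H6. The right-hand side of each reaction holds two molecules: the ring compound, with two double bonds in the ring as a Kekulé drawing gives them, and dihydrogen. H7-H6 forms. H7-C7 and C6-H6 break, so two bonds to hydrogen are gone from the ring. C7-C9 and C5-C6 rise to double bonds, and C9-C5 drops to a single bond.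

The two members differ at C5 alone: the tert-butyl member has a tert-butyl group there, the hydrogen member a hydrogen atom. On each side of the reaction this group stands on C5, an atom of both C9-C5 and C5-C6. It sits next to C6, which bears H6 on the left-hand side, and two ring bonds from C7.

The reaction energies compared are electronic ones, from the single level B3LYP-D3(BJ)/def2-SVP; lower means more negative or less positive, and a lower member is named only where the two differ by more than 1.0 kcal/mol; a reaction energy is, for both members, the difference between the separate, relaxed molecules of the two sides, left-hand side subtracted from right-hand side; structures are not part of the comparison: reactants and products are the gas-phase ones in both media.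

In the gas phase the tert-butyl member shows a reaction energy of 5.5 kcal/mol, the hydrogen member one of 3.6 kcal/mol; the two differ by 1.9 kcal/mol, with the hydrogen member the lower.

The tert-butyl member's reaction energy in a conductor-like polarizable continuum model of acetonitrile amounts to 3.7 kcal/mol, the hydrogen member's to 1.4 kcal/mol; the two differ by 2.3 kcal/mol, with the hydrogen member the lower.

Subtracting the tert-butyl member's reaction energy from the hydrogen member's gives the energy of a formal exchange: the hydrogen member's reaction forwards, the tert-butyl member's backwards.

The step from the gas phase to the conductor-like model of acetonitrile changes the reaction energy of the tert-butyl member by -1.8 kcal/mol and that of the hydrogen member by -2.2 kcal/mol; with its sign, the difference is -1.9 kcal/mol before and -2.3 kcal/mol after the change, 0.4 kcal/mol apart.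

For this class the count runs over 213 pairs, which draw on 178 reactions: signs aside, the median is 1.1 kcal/mol for a reaction energy's shift and 0.1 kcal/mol for a difference's change, and 0.3 kcal/mol bounds the change in eight pairs out of ten; a lower member is named in the gas phase in 88 pairs; in the conductor-like model of acetonitrile that member stays lower in 82, gives way in none, and the call is too close in 6; this pair was itself counted.

If a further pair from the class is to be judged, take the difference as it stands in the gas phase and use that value in the conductor-like model of acetonitrile: eight pairs out of ten stay within 0.3 kcal/mol; the ranking is kept in 82 of 88 ranked pairs; the 0.1 kcal/mol of a difference compares with 1.1 kcal/mol for a reaction energy on its own: at least double; the accuracy of the continuum model is not what these counts test.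

The rule, applied to this pair, misses by 0.4 kcal/mol, outside the 0.3 kcal/mol allowed; in the gas phase as in the conductor-like model of acetonitrile, the lower reaction energy belongs to the hydrogen member.

How often such an estimate holds was counted on some computed cases of the class; for further cases it may hold less often.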